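Question: for the reaction `COc1ccc(-[c:7]2[n:9][n:6][cH:11][n:8][n:2]2)cc1.CO[C:10]#[CH:3]>>COc1ccc([C@@:7]23[N:9]=[N:6][C@@H:11]([N:8]=[N:2]2)[CH:3]=[C:10]3OC)cc1`, which bonds change, in what sequence, and how high is the barrier?

The ring of `COc1ccc(-[c:7]2[n:9][n:6][cH:11][n:8][n:2]2)cc1` has six atoms, four of them nitrogen. C7 carries the para-methoxyphenyl group and sits between N2 and N9. C11 carries a hydrogen and sits between N6 and N8. In `[CH:3]#[C:10]OC`, C10 carries the methoxy group, C3 carries a hydrogen, and the two are joined by a triple bond.

The step drawn here, read from left to right, is a Diels-Alder reaction of an azine with an alkyne.

Two bonds form, C7-C10 and C11-C3, and they bridge the ring across C7 and C11. In the drawn product, N2-N8, N9-N6 and C10-C3 are double bonds, while C7-N2, C7-N9, N8-C11 and N6-C11 are single bonds.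

From the structures one would expect the methoxy group on C10 to make C3 the nucleophilic end of the alkyne. The forecaster reasoned that C11 would be the more electrophilic ring carbon because it bore only a hydrogen. The aryl group on C7 was thought to donate into the ring and to shield that carbon. C3 should therefore pair with C11, and C11-C3 should change ahead of C7-C10. The forecaster expected both bonds to form in one concerted event with no intermediate, so that the path would have one stage. The forecaster reasoned that the transition state should be early because the partners were matched in polarity, the four nitrogens activated the ring and the reaction was very exothermic. The forecaster argued that the aryl group and the bending of the alkyne would keep the barrier from being tiny, and that the electronic match would keep it from being large.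

Now the calculated path. What follows is electronic energy at B3LYP-D3(BJ)/def2-SVP in the gas phase, with each barrier counted from the complex of the two partners, wherever nothing else is named. The charges are IAO charges and the bond orders are of Wiberg's kind, in the IAO basis.

In the calculation, with C7-C10 and C11-C3 in view, at 26% of the stretch of the path in which the bonds change, the electronic energy at B3LYP-D3(BJ)/def2-SVP in the gas phase is 18.2 kcal/mol above the complex of the two partners, with C7-C10 at 2.65 Å (bond order 0.10), C11-C3 at 2.06 Å (0.33).

Where does the transition state lie? The transition state lies at 34% of the stretch of the path in which the bonds change. On the position of this saddle point, the blind forecast that the transition state would be early holds: judged by how far the bond changes have come at the transition state, 30% on average (under 40% early, over 60% late), the transition state is early; the per cent of the stretch says where it lies on the way, which is another measure.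

How high is it? Computed, it comes out as a 22.9 kcal/mol barrier in electronic energy above the complex of the two partners at ωB97M-V/def2-TZVP//B3LYP-D3(BJ)/def2-SVP in the gas phase. On the path itself stands a 19.4 kcal/mol barrier in electronic energy above the complex of the two partners at B3LYP-D3(BJ)/def2-SVP in the gas phase. The blind forecast of 17.0 kcal/mol for the barrier in electronic energy above the complex of the two partners at B3LYP-D3(BJ)/def2-SVP in the gas phase proved 2.4 kcal/mol too low.

Do C11-C3 and C7-C10 change together or one after the other? The blind forecast that C11-C3 would change before C7-C10 along the path holds: along the path C11-C3 changes before C7-C10. In figures, C11-C3 has made half of its change by 37% of the stretch of the path in which the bonds change, and C7-C10 has made half of its change by 68% of that stretch. The blind forecast that the path would run in one stage holds: along the path the bonds change in one stage.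

Then, for C7-C10 and C11-C3, at 74% of the stretch of the path in which the bonds change, the electronic energy at B3LYP-D3(BJ)/def2-SVP in the gas phase is 3.0 kcal/mol below the complex of the two partners, with C7-C10 at 2.03 Å (bond order 0.58), C11-C3 at 1.56 Å (0.94).

The point at 74% of that stretch is not the path's end: its energy stands 27.8 kcal/mol above the minimum at the product end of the path. The calculation gives a reaction energy that comes to -30.8 kcal/mol in electronic energy between the minima at the two ends of the path at B3LYP-D3(BJ)/def2-SVP in the gas phase.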